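In `C/[N:2]=[C:9](\C)[O:8][c:4]1ccc(-c2ccco2)cc1`, N2 carries a methyl group and is joined by a double bond to C9, which bears another methyl group and O8. O8 links C9 to C4, a carbon of a benzene ring, and neither ring position next to C4 carries a substituent: each bears hydrogen. At the ring position opposite C4 stands a furan ring, attached through the carbon adjacent to the furan oxygen. The molecule is an aryl imidate, with nitrogen and oxygen both bonded to the imidoyl carbon C9 and the aryl group on the oxygen. The reaction shifts this aryl group between the two atoms attached to C9, in a single step: C4-N2 forms and C4-O8 breaks. In the same step, O8-C9 rises to a double bond and C9-N2 drops to a single bond. The product `C[N:2]([C:9](C)=[O:8])[c:4]1ccc(-c2ccco2)cc1` is an amide whose new feature is the carbonyl group at C9: N2 now bears three carbons, namely C4, C9 and its methyl group, and O8 is bonded to C9 alone.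

For this reaction's class there is a card (a summary in numbers, counted over reactions of one class), made from 36 reactions that we computed ourselves; as drawn, each is a Chapman rearrangement; they all start from an aryl or pyridin-2-yl N-methylimidate, a phenyl acetimidate with an aryl or furyl group on nitrogen, or phenyl N-(3-methoxyphenyl)formimidate, with a second aromatic ring on the imidoyl carbon, on the ring that shifts or on nitrogen. Energies are electronic energies at ωB97M-V/def2-TZVP//B3LYP-D3(BJ)/def2-SVP in the gas phase; a barrier counts from the minimum at the reactant end of the path. Eight of ten barriers of the card lie between 39.4 kcal/mol and 44.5 kcal/mol; the median is 41.0 kcal/mol. The card's test on itself: each member is left out in turn and given the median of the others; the mean absolute error is 1.8 kcal/mol, and 53% of the estimates lie within two kcal/mol. The card's estimate for this reaction, made without it, comes to 41.2 kcal/mol. Calculated, this reaction's barrier is 40.3 kcal/mol. Held against the range that eight in ten of the card's barriers fill, this barrier lies inside it. Estimate and calculation lie 0.9 kcal/mol apart, the estimate too high; on the mean the card errs by 1.8 kcal/mol, so this miss is the smaller. At the saddle point, C4-N2 spans 1.81 Å to 1.89 Å over the card's middle eight tenths, is estimated at 1.84 Å and calculated at 1.81 Å; C4-O8 spans 1.69 Å to 1.79 Å over the card's middle eight tenths, is estimated at 1.71 Å and calculated at 1.69 Å.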